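`CC(=O)O[B:9](OC(C)=O)[C@@H:2]1[CH:6]=[CH:7][CH:4]=[CH:3]1`

Boron B9 carries two acetate groups through oxygen and sits on C2, the saturated carbon of a five-membered carbon ring. C2 has the ring carbons C6 and C3 as neighbours. C6 is double-bonded to C7, C3 is double-bonded to C4, and C7 and C4 are joined by a single bond. The reaction as drawn is `CC(=O)O[B:9](OC(C)=O)[C@@H:2]1[CH:6]=[CH:7][CH:4]=[CH:3]1>>CC(=O)O[B:9](OC(C)=O)[C@H:6]1[CH:2]=[CH:3][CH:4]=[CH:7]1`. In the drawing, B9-C6 forms and B9-C2 breaks. C2-C3 rises to a double bond, C7-C4 rises to a double bond, C6-C7 drops to a single bond and C4-C3 drops to a single bond.

As drawn, from left to right, this step is a [1,5]-sigmatropic shift of a boryl group around a cyclopentadiene ring. The molecules on the two sides of this step are the same, though atoms have changed places: the step is degenerate.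

From the structures, the forecaster reasoned that the empty p orbital of boron could bridge C2 and C6 at the saddle point. The forecaster expected the two acetate groups to donate lone-pair density into that orbital and weaken the bridging. The forecaster judged that the barrier should come from strong bridging set against this damping. The forecaster reasoned that reactant and product were the same compound in constitution, with no change in conjugation, so that neither side should lie above the other.

For the energies that follow, unless something else is named, an energy here is an electronic energy at ωB97M-V/def2-TZVP on geometries from B3LYP-D3(BJ)/def2-SVP in the gas phase, and a barrier is counted from the reactant at its lowest located minimum. The calculation finds a barrier of 8.8 kcal/mol in electronic energy above the reactant at its lowest located minimum at ωB97M-V/def2-TZVP//B3LYP-D3(BJ)/def2-SVP in the gas phase. On the height of this climb, the blind forecast of 13.0 kcal/mol for the barrier in electronic energy above the reactant at its lowest located minimum at ωB97M-V/def2-TZVP//B3LYP-D3(BJ)/def2-SVP in the gas phase was 4.2 kcal/mol too high.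

A second starting point is the minimum at the reactant end of the path, and from it comes a barrier of 8.8 kcal/mol in electronic energy above the minimum at the reactant end of the path at ωB97M-V/def2-TZVP//B3LYP-D3(BJ)/def2-SVP in the gas phase.

The same geometries can be taken to other levels. On the geometries optimised at B3LYP-D3(BJ)/def2-SVP, the saddle point's and those of the minima on both sides, the barrier in electronic energy above the reactant at its lowest located minimum in the gas phase comes to 8.5 kcal/mol at B3LYP-D3(BJ)/def2-SVP, 9.1 kcal/mol at B3LYP/6-31G(d), 7.6 kcal/mol at M06-2X/def2-TZVP, 8.0 kcal/mol at ωB97X-D/def2-SVP and 8.8 kcal/mol at ωB97M-V/def2-TZVP. Each of these levels also has its shift against the geometry's own level. In electronic energy in the gas phase, the change from B3LYP-D3(BJ)/def2-SVP to B3LYP/6-31G(d)//B3LYP-D3(BJ)/def2-SVP moves the barrier, counted from the reactant at its lowest located minimum, by 0.6 kcal/mol, which counts as about the same. In electronic energy in the gas phase, the change from B3LYP-D3(BJ)/def2-SVP to ωB97X-D/def2-SVP//B3LYP-D3(BJ)/def2-SVP moves the barrier, counted from the reactant at its lowest located minimum, by 0.5 kcal/mol, which counts as about the same. In electronic energy in the gas phase, the change from B3LYP-D3(BJ)/def2-SVP to M06-2X/def2-TZVP//B3LYP-D3(BJ)/def2-SVP moves the barrier, counted from the reactant at its lowest located minimum, by 0.9 kcal/mol, which counts as about the same.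

Continuum solvent enters at the end of this survey. Going from the gas phase to a conductor-like polarizable continuum model of toluene at B3LYP-D3(BJ)/def2-SVP, in electronic energy, moves the barrier, counted from the reactant at its lowest located minimum, by 0.4 kcal/mol, which counts as about the same, and going from the gas phase to the SMD (solvation model based on density) continuum model of toluene at B3LYP-D3(BJ)/def2-SVP, in electronic energy, moves the barrier, counted from the reactant at its lowest located minimum, by 0.2 kcal/mol, which counts as about the same. Going from the gas phase to a conductor-like polarizable continuum model of acetonitrile at B3LYP-D3(BJ)/def2-SVP, in electronic energy, moves the barrier, counted from the reactant at its lowest located minimum, by 0.8 kcal/mol, which counts as about the same, and going from the gas phase to the SMD (solvation model based on density) continuum model of acetonitrile at B3LYP-D3(BJ)/def2-SVP, in electronic energy, moves the barrier, counted from the reactant at its lowest located minimum, by 0.3 kcal/mol, which counts as about the same.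

The path closes with a reaction energy of 0.1 kcal/mol in electronic energy between the minima at the two ends of the path at ωB97M-V/def2-TZVP//B3LYP-D3(BJ)/def2-SVP in the gas phase. The path also carries a reaction energy of 0.2 kcal/mol in electronic energy between the minima at the two ends of the path at B3LYP-D3(BJ)/def2-SVP in the gas phase. The two sides show a reaction energy of 0.1 kcal/mol in electronic energy between the separate, relaxed molecules of the two sides at ωB97M-V/def2-TZVP//B3LYP-D3(BJ)/def2-SVP in the gas phase. As for where the step leads, the blind forecast of 0.0 kcal/mol for the reaction energy in electronic energy between the separate, relaxed molecules of the two sides at ωB97M-V/def2-TZVP//B3LYP-D3(BJ)/def2-SVP in the gas phase was 0.1 kcal/mol too low, which counts as a hit.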